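Notes to self on the ring closure of `C/[CH:8]=[CH:9]/[C:4](N)=[CH2:7]` to `C[C@H:8]1[CH2:7][C:4](N)=[CH:9]1`. Bonds that change: C8-C7 forms, and that is the one new sigma bond. In the drawn structures C4-C7 drops to a single bond, C4-C9 rises to a double bond, and C9-C8 drops to a single bond. Nothing breaks outright. C8 carries the methyl group and C4 carries the amino group; C7 is the methylene end of the chain. C7 and C8 are the two ends of the four-carbon chain C7, C4, C9, C8, so joining them closes a ring. At the saddle point the reacting atoms form a ring of four atoms.

The saddle point and the minima on both sides were optimised at B3LYP-D3(BJ)/def2-SVP in the gas phase. The other levels are single points on those structures. Convention for everything below: unless something else is named, an energy here is an electronic energy at B3LYP-D3(BJ)/def2-SVP in the gas phase, and a barrier is counted from the minimum at the reactant end of the path.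

Questions I want answered. How high is the climb from the open chain to the saddle point? Where does the product end of the path lie against the reactant end? How much does each number move when the level changes?

At the level of the optimisation the calculation gives a barrier of 40.1 kcal/mol in electronic energy above the minimum at the reactant end of the path at B3LYP-D3(BJ)/def2-SVP in the gas phase. For the two ends of the path it gives a reaction energy of 6.4 kcal/mol in electronic energy between the minima at the two ends of the path at B3LYP-D3(BJ)/def2-SVP in the gas phase.

Next, the same functional with its dispersion term left off. The calculation gives a barrier of 40.5 kcal/mol in electronic energy above the minimum at the reactant end of the path at B3LYP/def2-SVP//B3LYP-D3(BJ)/def2-SVP in the gas phase. As for the shift, going from B3LYP-D3(BJ)/def2-SVP to B3LYP/def2-SVP//B3LYP-D3(BJ)/def2-SVP, in electronic energy in the gas phase, moves the barrier, counted from the minimum at the reactant end of the path, by 0.4 kcal/mol, which counts as about the same. Between the ends of the path the calculation gives a reaction energy of 6.6 kcal/mol in electronic energy between the minima at the two ends of the path at B3LYP/def2-SVP//B3LYP-D3(BJ)/def2-SVP in the gas phase.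

Then the other functional, with the other basis set. Here the calculation gives a barrier of 41.9 kcal/mol in electronic energy above the minimum at the reactant end of the path at M06-2X/def2-TZVP//B3LYP-D3(BJ)/def2-SVP in the gas phase. Between the ends of the path it gives a reaction energy of 6.1 kcal/mol in electronic energy between the minima at the two ends of the path at M06-2X/def2-TZVP//B3LYP-D3(BJ)/def2-SVP in the gas phase. As for the shift in the barrier, going from B3LYP-D3(BJ)/def2-SVP to M06-2X/def2-TZVP//B3LYP-D3(BJ)/def2-SVP, in electronic energy in the gas phase, raises the barrier, counted from the minimum at the reactant end of the path, by 1.9 kcal/mol.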